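Bonds to make and break in `CC(=O)[N-:8][N+:6](C)=[CH2:4].OC[C:5]#[CH:7]>>CC(=O)[N:8]1[N:6](C)[CH2:4][C:5](CO)=[CH:7]1`: C4-C5 and N8-C7 form, and nothing breaks outright. The step drawn here, read from left to right, is a 1,3-dipolar cycloaddition of an azomethine imine to an alkyne. The azomethine imine `CC(=O)[N-:8][N+:6](C)=[CH2:4]` has the chain C4, N6, N8: C4 is a methylene end, double-bonded to N6; N6 carries a methyl group and the formal positive charge; N8 carries an acetyl group and the formal negative charge. The alkyne `OC[C:5]#[CH:7]` has its triple bond between C5 and C7. C5, the partner of C4, bears a hydroxymethyl group; C7, the partner of N8, is the terminal carbon and bears one hydrogen. C4-N6 drops to a single bond, and N6 and N8 carry no formal charge in the product. C5-C7, triple in the alkyne, is a double bond in `CC(=O)[N:8]1[N:6](C)[CH2:4][C:5](CO)=[CH:7]1`, a five-membered ring of N8, N6, C4, C5 and C7 in which the two nitrogens are neighbours. A barrier is counted from the separated molecules; a solvent model enters by single points alone, on the geometries optimised in the gas phase; every barrier here is an electronic energy at B3LYP-D3(BJ)/def2-SVP. For this step the calculation gives a barrier of 7.0 kcal/mol in the gas phase and of 8.3 kcal/mol in a conductor-like polarizable continuum model of toluene; that makes a shift of +1.3 kcal/mol. With 187 steps of this class counted, this change of medium moves the barrier by +1.7 kcal/mol in the median; +1.0 kcal/mol to +3.0 kcal/mol covers eight of ten steps; this step, itself counted, lies within that span. If a further step of this class is in question, its barrier in the gas phase plus 1.7 kcal/mol stands for the one in the conductor-like model of toluene, in most cases within 1.3 kcal/mol, the span's greatest distance from the median; the margin takes up the spread of the shift: how near a continuum model comes to a real solvent is another matter; the margin of this class is larger than half of its median shift (1.3 kcal/mol against 1.7 kcal/mol): in eight of ten counted steps the barrier shifts the same way, by +1.0 kcal/mol at one end and +3.0 kcal/mol at the other. With this step's own numbers the rule reads 7.0 kcal/mol plus 1.7 kcal/mol, or 8.7 kcal/mol, while the conductor-like model of toluene gives 8.3 kcal/mol; the two lie 0.4 kcal/mol apart, inside the margin; with nothing added the gap would be 1.3 kcal/mol.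

How often such an estimate holds was counted on some computed cases of the class; for further cases it may hold less often.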